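The forecaster thought first of the alkyne in this reaction: `n1c2n(C)c(=O)n(CC(N3CCN(CC3)C[C:1]#[CH:4])=O)c(=O)c2n(c1)C.[N-:9]=[N+:3]=[N:8]C1CCCCC1>>C(N1CCN(C[c:1]2[cH:4][n:9][n:3][n:8]2C2CCCCC2)CC1)(Cn1c(c2c(n(C)c1=O)ncn2C)=O)=O`.

The drawing shows a cycloaddition of an azide to a terminal alkyne that gives the 1,5-triazole.

How high a barrier should this step have? The forecaster judged the alkyne to be electronically unactivated. It reasoned that the piperazine nitrogen would withdraw mildly by induction and would offer no conjugation. It thought the xanthine-type ring system and the amide too remote to matter. The azide, with its simple secondary alkyl group, was expected to bring no special help either. The forecaster concluded that the cost of bending both partners would dominate the barrier, with little orbital help. The cyclohexyl ring and the propargylic methylene were expected to repel each other in this regiochemistry, and that should add a penalty of its own.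

How should the two new bonds compare at the transition state? The forecaster pictured N9 as the less hindered end of the azide, paired with the unhindered alkyne carbon C4. It expected C4-N9 to be the shorter of the two. The forecaster argued that C1-N8 would join two substituted centres, and that repulsion between the cyclohexyl group and the propargylic substituent would hold them apart. It expected C1-N8 to be the longer one.

The origin of both energies and geometries is OrbMol v2, a neural network potential. The potential imitates ωB97M-V with def2-TZVPD. Energies and geometries both include a correction from a small network trained on related steps at the potential's target DFT level. Gas-phase electronic energy is meant, measured from the partners' complex.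

How high is the climb, then? The computation returns a 24.7 kcal/mol barrier for this step. The blind forecast of 23.0 kcal/mol for the barrier was 1.7 kcal/mol too low. The start is one located arrangement of the partners, in one conformer, which need not be the lowest.

What of the energy of the whole step? For the reaction as drawn, the computed value is a -68.7 kcal/mol reaction energy, between the path's two minima.

What does the product look like? In the product, C4-N9 and C1-N8 are new bonds of the triazole ring. The optimised structure shows C4-N9 at 1.36 Å at the path's product end and C1-N8 at 1.35 Å at the product end of the path.

How far have the bonds changed at the transition state? The charges and the Wiberg bond orders come from GFN2-xTB. For the two new bonds, the optimised saddle point carries a bond order of 0.29 for C4-N9 in the transition state and a bond order of 0.24 for C1-N8. Within the two partners, the same structure has a bond order of 2.58 for C4-C1, a bond order of 1.48 for N8-N3 and a bond order of 2.05 for N3-N9.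

How close are the reacting atoms there? At the alkyne CH carbon, the geometry shows C4-N9 at 2.11 Å in the transition structure. The forecast of 2.05 Å for C4-N9 lay 0.06 Å too short.

At the substituted alkyne carbon, the partner bond stands with C1-N8 at 2.15 Å in the transition structure. The forecast of 2.27 Å for C1-N8 lay 0.12 Å too long.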